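`C[C:3](=[O:8])[CH:4]=[C:5]=[O:2].FC(F)(F)/[N:9]=[CH:7]/c1ccccc1`

Partners first. In the ketene partner a methyl group sits on the ketone carbon C3, whose oxygen is O8; C3 is joined to C4, which carries one hydrogen, and C4 to C5, which carries O2 at the ketene end of the molecule. In the imine partner a phenyl ring and one hydrogen sit on C7, the trifluoromethyl group sits on N9, and C7 and N9 are joined by a double bond. The whole step as drawn: `C[C:3](=[O:8])[CH:4]=[C:5]=[O:2].FC(F)(F)/[N:9]=[CH:7]/c1ccccc1>>C[C:3]1=[CH:4][C:5](=[O:2])[N:9](C(F)(F)F)[C@H:7](c2ccccc2)[O:8]1`.

Walk along the ketene partner: O8, C3, C4 and C5 make a chain of four atoms with a double bond at each end, and C5 has another double bond, to O2. The imine offers a unit of two atoms, C7 and N9. Put the ends of the chain on the ends of that unit and a ring closes: O8 goes to C7, and C5 goes to N9. The product ring has six atoms, in the order O8, C3, C4, C5, N9, C7. Every atom of both partners stays in the product, and two bonds form. C3 ends up as a ring carbon carrying the methyl group, with O8 as the ring oxygen. C5 keeps O2 as a carbonyl group and is now bonded to N9, which makes an amide unit in the ring. N9 carries the trifluoromethyl group and has single bonds to C5 and C7. C7 is now a saturated carbon bearing O8, N9, the phenyl ring and hydrogen, and it is drawn as a stereocentre. How high is the barrier on the way to this ring?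

Energies are electronic, at B3LYP-D3(BJ)/def2-SVP; the barrier is counted from the complex of the two partners; each number in a solvent rests on single points at the gas-phase geometries and is set against the gas phase; 0.5 kcal/mol or less counts as about the same. For this step the calculation finds a barrier of 9.7 kcal/mol in the gas phase. With the conductor-like model, acetonitrile raises the barrier by 0.5 kcal/mol; toluene raises it by 0.3 kcal/mol: both count as about the same as in the gas phase. With SMD, acetonitrile raises the barrier by 0.2 kcal/mol; toluene lowers it by 0.4 kcal/mol: both count as about the same as in the gas phase. The two continuum models part most for toluene: SMD gives a barrier 0.7 kcal/mol lower than the conductor-like model. By charge is meant the IAO charge. The labelled atoms are O8 and C3 of the ketone carbonyl group, C4, C5 and O2 of the ketene unit, and C7 and N9 of the imine; O8-C7 and C5-N9 form, O8-C3, C4-C5 and C7-N9 each drop to a single bond, and C3-C4 rises to a double bond. The labelled atoms bear about as much charge, whatever its sign, at the transition state as at the reactant end of the path. Of every 100 steps computed alike whose labelled atoms bear about as much charge, signs aside, at the transition state, acetonitrile in the conductor-like model lowers the barrier in 48, leaves it about the same in 35 and raises it in 17: this step is one of the 35 with about the same barrier; in SMD acetonitrile leaves this step's barrier about the same.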